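How far does the barrier of the step `C[c:9]1[n:2][n:10][cH:7][n:4][n:11]1.CC(=O)N(C)[CH:5]=[CH2:8]>>CC(=O)N(C)[C@H:5]1[C@@:9]2(C)[N:2]=[N:10][C@H:7]([N:4]=[N:11]2)[CH2:8]1` differ from level to level?

Two bonds have to be made, C9-C5 and C7-C8, and no bond breaks; the other changes are changes of bond order. In the six-membered ring of `C[c:9]1[n:2][n:10][cH:7][n:4][n:11]1`, C9 carries the methyl group and C7 carries a hydrogen, and two nitrogens separate these carbons on each side of the ring: N2 and N10 on one, N4 and N11 on the other. In `[CH2:8]=[CH:5]N(C)C(C)=O`, C5 carries the amide nitrogen and C8 is the methylene end. C5-C8 drops to a single bond. N2-N10 and N11-N4 rise to double bonds, while C9-N2, C9-N11, N10-C7 and N4-C7 drop to single bonds. The product is `CC(=O)N(C)[C@@H:5]1[CH2:8][C@H:7]2[N:4]=[N:11][C@:9]1(C)[N:2]=[N:10]2`, in which C9 and C7 are bridgeheads joined by three bridges, one through N2 and N10, one through N11 and N4, and one through C5 and C8. The step drawn here, read from left to right, is a Diels-Alder reaction of an azine with an alkene or allene.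

The saddle point and the minima on both sides were optimised at B3LYP-D3(BJ)/def2-SVP. The levels B3LYP-D3(BJ)/def2-TZVP, M06-2X/6-31G(d) and ωB97X-D/def2-TZVP are single points on those structures. Three questions are open. What does a change of level do to the barrier? How high is the barrier at each level? What is the reaction energy at each level? Energies need a stated convention. The setting, unless another is named: electronic energy, B3LYP-D3(BJ)/def2-SVP, the gas phase, with a barrier measured from the separated molecules.

What does a change of basis set alone do to this barrier? Going from B3LYP-D3(BJ)/def2-SVP to B3LYP-D3(BJ)/def2-TZVP//B3LYP-D3(BJ)/def2-SVP, in electronic energy in the gas phase, raises the barrier, counted from the separated molecules, by 4.6 kcal/mol. What does a change of both functional and basis set do? Going from B3LYP-D3(BJ)/def2-SVP to ωB97X-D/def2-TZVP//B3LYP-D3(BJ)/def2-SVP, in electronic energy in the gas phase, raises the barrier, counted from the separated molecules, by 7.2 kcal/mol.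

Now the barriers themselves. The calculation finds a 9.5 kcal/mol barrier at B3LYP-D3(BJ)/def2-SVP in the gas phase, in electronic energy, above the separated molecules. The first single point gives a 14.1 kcal/mol barrier at B3LYP-D3(BJ)/def2-TZVP//B3LYP-D3(BJ)/def2-SVP in the gas phase, in electronic energy, above the separated molecules. The next single point gives a 10.5 kcal/mol barrier at M06-2X/6-31G(d)//B3LYP-D3(BJ)/def2-SVP in the gas phase, in electronic energy, above the separated molecules. The remaining single point gives a 16.7 kcal/mol barrier at ωB97X-D/def2-TZVP//B3LYP-D3(BJ)/def2-SVP in the gas phase, in electronic energy, above the separated molecules.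

Now the energy between the two sides of the step, with the levels in the same order. The calculation has a reaction energy of -17.6 kcal/mol at B3LYP-D3(BJ)/def2-SVP in the gas phase, in electronic energy, between the separate, relaxed molecules of the two sides. The first single point comes out with a reaction energy of -11.6 kcal/mol at B3LYP-D3(BJ)/def2-TZVP//B3LYP-D3(BJ)/def2-SVP in the gas phase, in electronic energy, between the separate, relaxed molecules of the two sides. The next comes out with a reaction energy of -24.0 kcal/mol at M06-2X/6-31G(d)//B3LYP-D3(BJ)/def2-SVP in the gas phase, in electronic energy, between the separate, relaxed molecules of the two sides. The remaining one comes out with a reaction energy of -17.8 kcal/mol at ωB97X-D/def2-TZVP//B3LYP-D3(BJ)/def2-SVP in the gas phase, in electronic energy, between the separate, relaxed molecules of the two sides.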